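Across `Fc1ccc([C:5](=[O:4])[N-:8][N+:6]#[C:1]c2ccccc2)cc1>>Fc1ccc(-[c:5]2[o:4][c:1](-c3ccccc3)[n:6][n:8]2)cc1`, one bond has to be made, C1-O4, and none has to be broken outright; N8-C5, C1-N6 and C5-O4 link the same atoms on both sides and differ in bond order. The step drawn here, read from left to right, is a ring closure of an N-acyl nitrile imine to a 1,3,4-oxadiazole.

The reactant is one open-chain molecule with an aryl group at each end. A para-fluorophenyl group stands on C5. C5 carries the carbonyl oxygen O4 through a double bond and is joined to N8 through a single bond. N8 bears a formal negative charge. It is bonded to N6, which bears a formal positive charge, and N6 is joined to C1 through a triple bond. C1 carries an unsubstituted phenyl group. The two formal charges stand on neighbouring nitrogens, and the molecule as a whole is neutral. The atoms O4, C5, N8, N6 and C1 form a chain of five, with O4 at one end and C1 at the other. Neither of these two end atoms bears a hydrogen.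

No second molecule enters, and the product holds the same atoms as the reactant. C1-O4 forms between the two ends of the chain. C5-O4 drops to a single bond, N8-C5 rises to a double bond, and the triple bond C1-N6 becomes a double bond. The nitrogen-nitrogen link is drawn as a single bond on both sides. The product has a new five-membered ring, in which O4 stands between C1 and C5 and neither nitrogen bears a formal charge. C5 still carries the para-fluorophenyl group, and C1 still carries the phenyl group.

Counted from the reactant at its lowest located minimum: electronic energies, gas phase, geometries from B3LYP-D3(BJ)/def2-SVP throughout. The barrier of this step: 6.6 kcal/mol at B3LYP-D3(BJ)/def2-SVP; 6.5 kcal/mol at B3LYP-D3(BJ)/def2-TZVP; the move, -0.1 kcal/mol. The class's own record, 97 steps computed alike: a median move of -0.2 kcal/mol, eight of ten from -0.9 kcal/mol to -0.1 kcal/mol: this step lies at the upper edge of that span. The class's median move, -0.2 kcal/mol, is small: what counts on a next step of this class computed alike is the allowance: the barrier at B3LYP-D3(BJ)/def2-SVP with the median added came within 0.7 kcal/mol of the barrier at B3LYP-D3(BJ)/def2-TZVP in eight of ten or more of these steps. This step's own sum, 6.4 kcal/mol, misses its barrier at B3LYP-D3(BJ)/def2-TZVP by 0.1 kcal/mol: within the allowance; taken as it is, the barrier at B3LYP-D3(BJ)/def2-SVP misses that at B3LYP-D3(BJ)/def2-TZVP by 0.1 kcal/mol; this step is one of the 97 steps counted.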